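On the three-membered ring of `[CH3:9][N:1]1[NH:8][C:3]1(C)[N:7]=[C:6]=N`, the carbon C3 bears a methyl group and the nitrogen N7 of a carbodiimide group. The ring nitrogen N1 bears the methyl carbon C9, and the ring nitrogen N8 bears a hydrogen. C6 is the central carbon of the carbodiimide group, joined to N7 and to a terminal nitrogen with its hydrogen. The step as drawn is `C[C:3]1([N:7]=[C:6]=N)[NH:8][N:1]1[CH3:9]>>[H]\N=[C:6](/[N:7]=[C:3](C)\[N:1]=[N:8]\[H])[CH3:9]`.

Two bonds break and one forms. C9-N1 breaks, C3-N8 breaks and C9-C6 forms, so C9 moves from N1 to C6 and the ring is lost. N1-N8 rises to a double bond and C3-N7 rises to a double bond, while C6-N7 drops to a single bond. The drawn product is an open chain.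

From these structures one would expect C3-N8 to stretch first as the ring opens. The forecaster reasoned that C9 would then leave N1 and that C6 would accept it. It concluded that C9-N1 would change ahead of C9-C6. The forecaster pictured a path in two stages, ring opening and then methyl migration. The forecaster judged the methyl transfer to be the hardest part, so the transition state should lie late. The forecaster thought a shift of methyl from nitrogen to carbon would be costly, but conjugation in the open chain should lower the price.

Now to the calculation. In what follows, energies are given in electronic energy at B3LYP-D3(BJ)/def2-SVP in the gas phase, unless something else is named, and a barrier is counted from the minimum at the reactant end of the path. Further, by bond order is meant the Wiberg bond order in the IAO basis, by charge the IAO charge. The bonds to watch are C9-C6, C9-N1 and C3-N8. 25% into the stretch of the path in which the bonds change, the electronic energy at B3LYP-D3(BJ)/def2-SVP in the gas phase stands at 80.1 kcal/mol above the minimum at the reactant end of the path; C9-C6 is 2.11 Å long (bond order 0.20), C9-N1 is 1.95 Å long (0.74), C3-N8 is 1.48 Å long (0.89).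

Where does the transition state lie? The transition state lies at 43% of the stretch of the path in which the bonds change. The blind forecast that the transition state would be late does not hold: the three forming and breaking bonds have made 41% of their change in bond order at the transition state, on average: by that measure (under 40% early, over 60% late) it is central; where it lies on the way, in per cent of the stretch, is another measure. The blind forecast that the path would run in two stages does not hold: the path runs in one stage.

How high is this transition state? The calculation gives a barrier of 95.1 kcal/mol in electronic energy above the minimum at the reactant end of the path at ωB97M-V/def2-TZVP//B3LYP-D3(BJ)/def2-SVP in the gas phase. Along the path itself the climb comes out as a barrier of 90.4 kcal/mol in electronic energy above the minimum at the reactant end of the path at B3LYP-D3(BJ)/def2-SVP in the gas phase. The blind forecast of 39.0 kcal/mol for the barrier in electronic energy above the minimum at the reactant end of the path at B3LYP-D3(BJ)/def2-SVP in the gas phase came out 51.4 kcal/mol too low.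

Do the bonds change together or one after the other? Along the path C3-N8 lags behind C9-N1. The blind forecast that C3-N8 would stretch first does not hold. For the methyl carbon C9 itself, the blind forecast that C9-N1 would change before C9-C6 along the path stays open: the calculation does not settle it.

Past the transition state, the bonds to read are again C9-C6, C9-N1 and C3-N8. 51% into the stretch of the path in which the bonds change, the electronic energy at B3LYP-D3(BJ)/def2-SVP in the gas phase stands at 88.2 kcal/mol above the minimum at the reactant end of the path; C9-C6 is 1.85 Å long (bond order 0.65), C9-N1 is 2.11 Å long (0.31), C3-N8 is 1.55 Å long (0.71).

The point at 51% of that stretch is not the path's end: its energy stands 98.7 kcal/mol above the minimum at the product end of the path. The step has a reaction energy in electronic energy between the minima at the two ends of the path at B3LYP-D3(BJ)/def2-SVP in the gas phase that comes to -10.5 kcal/mol.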